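`Cc1ccc([N+:5]([BH-:4](C)C)=[CH2:7])cc1`

H4-C7 and B4-H4 are the two bonds at stake in `Cc1ccc([N+:5]([BH-:4](C)C)=[CH2:7])cc1>>Cc1ccc([N:5]([B:4](C)C)[CH3:7])cc1`.

The step drawn here, read from left to right, is a hydride shift from boron to carbon in the Lewis adduct of a borane and an imine. The step starts from the Lewis adduct of the borane and the imine, and the B-N bond stays; the saddle point and the path are computed here for that adduct alone, in the gas phase.

What is the reactant as drawn? It is one molecule with two formal charges, a plus on N5 and a minus on B4. N5 has three neighbours: C7 through a double bond, B4 through a single bond, and a carbon of a benzene ring. That ring carries a methyl group para to N5.

What sits on the two atoms that exchange the hydrogen? B4 holds two methyl groups and H4 beside N5, four neighbours in all. C7 is a methylene end, with two hydrogens and N5 as its other neighbour.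

What changes between the two ends of the step? B4-H4 breaks, and H4 passes from B4 to C7. H4-C7 forms as the new bond. C7-N5 drops to a single bond.

What does the product look like? It is neutral as drawn. B4 has three neighbours, its two methyl groups and N5. C7 ends as a methyl group on N5, carrying the former H4 and its two hydrogens.

The geometries are those optimised in the gas phase, and a solvent model enters by single-point energies on them; the barriers told here are electronic energies, all at B3LYP-D3(BJ)/def2-SVP; barriers are heights above the reactant at its lowest located minimum. For this step a barrier of 25.6 kcal/mol in the gas phase stands beside one of 27.5 kcal/mol in a conductor-like polarizable continuum model of acetonitrile, and the shift is +1.9 kcal/mol. With 108 steps of this class counted, the same change of medium shifts the barrier by +2.7 kcal/mol in the median, and by +1.9 kcal/mol to +3.3 kcal/mol in eight of ten; this step belongs to those counted and lies at the lower edge of that span. When a further step of the class is taken up, add 2.7 kcal/mol to the value in the gas phase, and the result estimates that step's barrier in the conductor-like model of acetonitrile; that estimate has a margin of 0.8 kcal/mol (so far does the span reach from its median); the margin takes up the spread of the shift: how near a continuum model comes to a real solvent is another matter. This step's barrier by the rule is 25.6 kcal/mol plus 2.7 kcal/mol, which is 28.3 kcal/mol, and the calculation in the conductor-like model of acetonitrile has 27.5 kcal/mol, so that 0.8 kcal/mol lies between the two, inside the margin; had nothing been added, 1.9 kcal/mol would lie between the two.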